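`C[Si](C)(C)[C:4]([CH2:8][C@@H:9](F)[CH:1]=[CH2:6])=[CH2:3]`

I have to make C6-C3 and break C9-C8 in `C[Si](C)(C)[C:4]([CH2:8][C@@H:9](F)[CH:1]=[CH2:6])=[CH2:3]>>C[Si](C)(C)[C:4](=[CH2:8])[CH2:3][CH2:6]/[CH:1]=[CH:9]/F`. I read the atoms off the drawing and take them one at a time. C4 carries the trimethylsilyl group and holds a double bond to the methylene end C3. C1 holds a double bond to the methylene end C6. C9 carries the fluorine and is joined to C1. C8 is the methylene group between C4 and C9. So the chain runs C3, C4, C8, C9, C1, C6, and its two ends are the atoms that have to bond.

The step drawn here, read from left to right, is a Cope rearrangement.

The drawing asks for more than those two bonds. C4-C3 drops to a single bond, and C6-C1 drops to a single bond. C8-C4 rises to a double bond, and C1-C9 rises to a double bond. The fluorine stays on C9, and the silicon group stays on C4. C9 carries a stereocentre in the reactant as drawn, and in the product as drawn it is a carbon of a double bond.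

In the calculation, the reacting atoms C3, C4, C8, C9, C1 and C6 form a ring of six at the transition state, and that ring is a boat: the six lie roughly as in the boat form of cyclohexane, not as in its chair form.

I fix my ground rules before I touch any height. Unless something else is named, an energy here is an electronic energy at B3LYP-D3(BJ)/def2-SVP in the gas phase and a barrier is counted from the minimum at the reactant end of the path. The bond orders are of Wiberg's kind, in the IAO basis.

Now I walk the path from the reactant end. C6-C3 and C9-C8 are the two bonds I watch. 2% into the stretch of the path in which the bonds change, the electronic energy at B3LYP-D3(BJ)/def2-SVP in the gas phase stands at 17.4 kcal/mol above the minimum at the reactant end of the path; C6-C3 is 2.67 Å long (bond order 0.03), C9-C8 is 1.64 Å long (0.91).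

Where does the transition state lie? The transition state lies at 52% of the stretch of the path in which the bonds change.

How high is it? The calculation finds a barrier that comes to 40.8 kcal/mol in electronic energy above the minimum at the reactant end of the path at B3LYP-D3(BJ)/def2-SVP in the gas phase, and beside it stands a barrier that comes to 47.5 kcal/mol in electronic energy above the minimum at the reactant end of the path at ωB97M-V/def2-TZVP//B3LYP-D3(BJ)/def2-SVP in the gas phase.

How far have the bond changes come at that saddle point? Judged by how far the bond changes have come at the transition state, 51% on average (under 40% early, over 60% late), the transition state is central; the per cent of the stretch says where it lies on the way, which is another measure.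

I note the overall form of the path and commit to it. The path runs in one stage.

I go back to C6-C3 and C9-C8 once more. 97% into the stretch of the path in which the bonds change, the electronic energy at B3LYP-D3(BJ)/def2-SVP in the gas phase stands at 20.2 kcal/mol above the minimum at the reactant end of the path; C6-C3 is 1.68 Å long (bond order 0.91), C9-C8 is 2.58 Å long (0.04). At 97% of that stretch the path is not yet at its end: the energy there lies 18.6 kcal/mol above the minimum at the product end of the path. The step carries a reaction energy of 1.6 kcal/mol in electronic energy between the minima at the two ends of the path at B3LYP-D3(BJ)/def2-SVP in the gas phase.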